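`C[C:3]#[N+:2][CH-:5][C:4](Cc1ccccc1)=[CH2:9]>>C[C:3]1=[N:2][CH:5]=[C:4](Cc2ccccc2)[CH2:9]1`

`C[C:3]#[N+:2][CH-:5][C:4](Oc1ccccc1)=[CH2:9]>>C[C:3]1=[N:2][CH:5]=[C:4](Oc2ccccc2)[CH2:9]1`

Each of the two reactions drawn here, read from left to right, is a 1,5-electrocyclisation of a C-vinyl nitrile ylide.

Same in both the benzyl member and the phenoxy member: a chain C3, N2, C5, C4, C9, with a methyl group on C3. C3-N2 is drawn as a triple bond, N2 carries the formal positive charge, C5 carries the formal negative charge, and C4-C9 is a double bond ending in a terminal methylene, C9. The chain closes on itself: C3-C9 forms, and that is the one new bond; nothing breaks. C4-C9 drops to a single bond, C5-C4 rises to a double bond, and C3-N2 is drawn double in the product. The formal charges are gone there. Each product is neutral, with a ring of five atoms, one of them nitrogen. Ring order: C3, N2, C5, C4, C9; the methyl group stays on C3. What differs is the group on C4. The benzyl member has a methylene carbon there, carrying a phenyl ring; the phenoxy member has an oxygen there, carrying a phenyl ring. C4 is no end of the new bond, but it is bonded directly to C9, which is. So the changed group sits on a chain atom next to one end of C3-C9, and it stays on C4 in the product, outside the ring.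

No structure is optimised anew in the solvent model: the geometries are the gas-phase ones; the two barriers have the same kind of zero: the reactant at its lowest located minimum; no lower barrier is named where the two lie within 1.0 kcal/mol; the barriers are given in electronic energy, all of them at B3LYP-D3(BJ)/def2-SVP.

For the benzyl member the barrier in the gas phase is 14.4 kcal/mol, for the phenoxy member it is 13.6 kcal/mol: 0.8 kcal/mol apart, and so too close to call.

In a conductor-like polarizable continuum model of acetonitrile one finds a barrier of 14.5 kcal/mol for the benzyl member and of 13.3 kcal/mol for the phenoxy member; between the two lies a gap of 1.2 kcal/mol, the phenoxy member being the lower.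

The benzyl member's barrier moves by +0.1 kcal/mol from the gas phase to the conductor-like model of acetonitrile, the phenoxy member's by -0.3 kcal/mol; with its sign, as the phenoxy member's barrier less the benzyl member's, the gap reads -0.8 kcal/mol and then -1.2 kcal/mol: a move of 0.4 kcal/mol.

Taking the counted pairs of the class together, 121 pairs of 108 reactions, the median size of a barrier's move is 0.3 kcal/mol, that of a gap's move 0.3 kcal/mol; 0.6 kcal/mol or less is the move of eight gaps in ten; taken over the 58 pairs whose gap is called in the gas phase: the same order in the conductor-like model of acetonitrile in 49, the other order in none, too close to call in 9; this pair is among those counted.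

For a further pair of this class, the gap in the conductor-like model of acetonitrile is usually found within 0.6 kcal/mol of the gap in the gas phase; the barriers themselves move no further in this class: 0.3 kcal/mol in the median against 0.3 kcal/mol; none of these numbers says how accurate the continuum model is.

The gap of this pair moves by 0.4 kcal/mol, which lies within the 0.6 kcal/mol that covers eight cases of ten; in the gas phase the two are too close to call; in the conductor-like model of acetonitrile the phenoxy member has the lower barrier.

How often such an estimate holds was counted on some computed cases of the class; for further cases it may hold less often.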